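`O=[C:5]1[C@@H:10]2[CH:8]=[C:2](C(F)(F)F)[C@H:1]([O:3]1)[CH:9]=[C:4]2c1cccs1`

The trifluoromethyl group sits on C2 and the thiophene ring on C4. C2 is joined to the bridgehead C1, and C4 to the bridgehead C10. C8 and C9 complete the six-membered carbocycle, with C8 double-bonded to C2 and C9 double-bonded to C4. C1 carries O3 and C10 carries the carbonyl carbon C5, so O3 and C5 form a two-atom bridge across that ring. With its atoms labelled, the step is `O=[C:5]1[C@@H:10]2[CH:8]=[C:2](C(F)(F)F)[C@H:1]([O:3]1)[CH:9]=[C:4]2c1cccs1>>O=[C:5]=[O:3].FC(F)(F)[c:2]1[cH:8][cH:10][c:4](-c2cccs2)[cH:9][cH:1]1`. As drawn, from left to right, this step is a retro-Diels-Alder loss of carbon dioxide from the bicyclic adduct of a 2-pyrone and an alkyne. The bonds C10-C5 and C1-O3 break, C5 and O3 leave as carbon dioxide, `O=C=O`, and the six ring carbons remain in the arene `FC(F)(F)c1ccc(-c2cccs2)cc1`.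

The forecaster pictured both sigma bonds breaking in one step, with the carbocycle turning into an arene. It reasoned that the barrier would depend on the cost of bending the rigid bicycle toward a planar ring. It thought that two sigma bonds would have to be partly broken before the new ring could repay that cost. The forecaster judged that neither the trifluoromethyl group nor the thiophene ring would change that picture. For the overall energy, the forecaster argued that a second carbon-oxygen double bond and the new arene would outweigh the two lost sigma bonds. It also expected extended conjugation between the arene and the thiophene ring to contribute.

How high is the saddle point? For all that comes next, unless something else is named, an energy here is an electronic energy at ωB97M-V/def2-TZVP on geometries from B3LYP-D3(BJ)/def2-SVP in the gas phase, and a barrier is counted from the reactant at its lowest located minimum. The calculation arrives at a barrier in electronic energy above the reactant at its lowest located minimum at ωB97M-V/def2-TZVP//B3LYP-D3(BJ)/def2-SVP in the gas phase that comes to 19.2 kcal/mol. The blind forecast of 27.0 kcal/mol for the barrier in electronic energy above the reactant at its lowest located minimum at ωB97M-V/def2-TZVP//B3LYP-D3(BJ)/def2-SVP in the gas phase came out 7.8 kcal/mol too high.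

The first correction is zero-point energy, which leaves a barrier in electronic energy with zero-point energy above the reactant at its lowest located minimum at ωB97M-V/def2-TZVP//B3LYP-D3(BJ)/def2-SVP in the gas phase that comes to 17.4 kcal/mol. Going from electronic energy to electronic energy with zero-point energy at B3LYP-D3(BJ)/def2-SVP in the gas phase lowers the barrier, counted from the reactant at its lowest located minimum, by 1.8 kcal/mol. Enthalpy is the next kind of energy, and here the step has a barrier in enthalpy above the reactant at its lowest located minimum at ωB97M-V/def2-TZVP//B3LYP-D3(BJ)/def2-SVP in the gas phase that comes to 17.5 kcal/mol. Going from electronic energy to enthalpy at B3LYP-D3(BJ)/def2-SVP in the gas phase lowers the barrier, counted from the reactant at its lowest located minimum, by 1.7 kcal/mol.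

The quantity that governs the rate constant is the difference between the saddle point and the reactant with thermal and entropy terms included. For this step the computed value is a barrier in free energy (harmonic, 1 atm) above the reactant at its lowest located minimum at ωB97M-V/def2-TZVP//B3LYP-D3(BJ)/def2-SVP in the gas phase that comes to 17.2 kcal/mol. Going from electronic energy to free energy (harmonic, 1 atm) at B3LYP-D3(BJ)/def2-SVP in the gas phase lowers the barrier, counted from the reactant at its lowest located minimum, by 2.0 kcal/mol. Treating the low modes after Grimme yields a barrier in free energy (low modes after Grimme, 1 atm) above the reactant at its lowest located minimum at ωB97M-V/def2-TZVP//B3LYP-D3(BJ)/def2-SVP in the gas phase that comes to 17.2 kcal/mol. The other standard state gives a barrier in free energy (harmonic, 1 M) above the reactant at its lowest located minimum at ωB97M-V/def2-TZVP//B3LYP-D3(BJ)/def2-SVP in the gas phase that comes to 17.2 kcal/mol. With both changes, the calculation has a barrier in free energy (low modes after Grimme, 1 M) above the reactant at its lowest located minimum at ωB97M-V/def2-TZVP//B3LYP-D3(BJ)/def2-SVP in the gas phase that comes to 17.2 kcal/mol.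

Beyond the saddle point lie the products. The path shows a -52.1 kcal/mol reaction energy in electronic energy between the minima at the two ends of the path at B3LYP-D3(BJ)/def2-SVP in the gas phase. It also shows a -47.4 kcal/mol reaction energy in electronic energy between the minima at the two ends of the path at ωB97M-V/def2-TZVP//B3LYP-D3(BJ)/def2-SVP in the gas phase. The separated products give a -43.7 kcal/mol reaction energy in electronic energy between the separate, relaxed molecules of the two sides at ωB97M-V/def2-TZVP//B3LYP-D3(BJ)/def2-SVP in the gas phase. The blind forecast of -57.0 kcal/mol for the reaction energy in electronic energy between the separate, relaxed molecules of the two sides at ωB97M-V/def2-TZVP//B3LYP-D3(BJ)/def2-SVP in the gas phase came out 13.3 kcal/mol too low.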